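`COc1ccc([C:5]2=[CH:1][S:4][C@@H:6]2C)cc1>>COc1ccc(/[C:5]([CH:1]=[S:4])=[CH:6]\C)cc1` and `CO[C:5]1=[CH:1][S:4][C@H:6]1C>>CO/[C:5]([CH:1]=[S:4])=[CH:6]\C`.

The two reactions drawn here belong to one class: read from left to right, each is a four-electron ring opening of a 2H-thiete.

The single change between the two: the group on C5 is a 4-methoxyphenyl ring in the 4-methoxyphenyl member and a methoxy group in the methoxy member. In the 4-methoxyphenyl member, a ring carbon is bonded to C5, with the methoxy group para to it on that ring; in the methoxy member, the oxygen is bonded straight to C5. Each reactant has a four-membered ring of three carbons and one sulfur, with one double bond in the ring. Around the ring, C5 is double-bonded to C1, C1 is bonded to S4, S4 to C6, and C6 back to C5. C1 carries one hydrogen; C6 carries one hydrogen and a methyl group.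

In both reactions one bond breaks, S4-C6, and the ring opens. No bond forms between atoms that were unbonded. S4-C1 rises to a double bond, C5-C6 rises to a double bond, and C1-C5 drops to a single bond. The varied group stands on C5, an atom of both C5-C6 and C1-C5 and next to C6, one end of the breaking bond. Each product is an open-chain thioaldehyde, the varied group still on C5.

One set of geometries, from B3LYP-D3(BJ)/def2-SVP, serves both levels; a barrier means, for both members, the height above the reactant at its lowest located minimum; all barriers here are electronic energies in the gas phase; no lower barrier is named where the two lie within 1.0 kcal/mol.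

The 4-methoxyphenyl member comes to a barrier of 22.5 kcal/mol at B3LYP/def2-SVP, the methoxy member to one of 23.8 kcal/mol: the two lie 1.3 kcal/mol apart, and the 4-methoxyphenyl member has the lower barrier.

At B3LYP-D3(BJ)/def2-SVP the barrier is 22.3 kcal/mol for the 4-methoxyphenyl member and 23.8 kcal/mol for the methoxy member: the 4-methoxyphenyl member has the lower barrier, by 1.5 kcal/mol.

Set against B3LYP/def2-SVP, B3LYP-D3(BJ)/def2-SVP moves the 4-methoxyphenyl member's barrier by -0.2 kcal/mol and the methoxy member's by 0.0 kcal/mol; the gap between the two, counted as the methoxy member's barrier less the 4-methoxyphenyl member's, changes from +1.3 kcal/mol to +1.5 kcal/mol, by 0.2 kcal/mol.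

Taking the counted pairs of the class together, 114 pairs of 91 reactions, 0.4 kcal/mol is the median size of a barrier's move and 0.1 kcal/mol that of a gap's; eight of ten gaps move by 0.4 kcal/mol or less; where the gap is called at B3LYP/def2-SVP, in 71 pairs, the order holds at B3LYP-D3(BJ)/def2-SVP in 70, turns in none and is too close to call in 1; this pair is among those counted.

With a further pair of the class in view, the estimate of the gap at B3LYP-D3(BJ)/def2-SVP is the gap at B3LYP/def2-SVP, to within 0.4 kcal/mol in eight cases of ten; a barrier by itself moves by 0.4 kcal/mol in the median, at least twice as far as a gap (0.1 kcal/mol); these numbers are on the change of level alone, not on how true either level is.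

Worked on this pair: a move of 0.2 kcal/mol, within the allowance of 0.4 kcal/mol; the pair's order holds: the 4-methoxyphenyl member has the lower barrier at B3LYP/def2-SVP and at B3LYP-D3(BJ)/def2-SVP.

How often such an estimate holds was counted on some computed cases of the class; for further cases it may hold less often.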